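How much of the new ring exists at the transition state of this step, and how high does that point lie? The step as drawn is `CC/[CH:8]=[N+:5](/C)[CH2-:9].COC[N:7]=[CH2:6]>>CC[C@H:8]1[N:5](C)[CH2:9][N:7](COC)[CH2:6]1`. As drawn, from left to right, this step is a 1,3-dipolar cycloaddition of an azomethine ylide to an imine. Partner A is `[CH2-:9]/[N+:5](C)=[CH:8]\CC`, which bears N5, C8 and C9, and partner B is `[CH2:6]=[N:7]COC`, which bears C6 and N7.

In partner A, C8 carries an ethyl group and is double-bonded to N5, which carries a methyl group and the positive formal charge. C9 is a methylene end with the negative formal charge. In partner B, the methylene carbon C6 is double-bonded to N7, which carries the methoxymethyl group. Two bonds form, C8-C6 and C9-N7, and these close a ring. The product ring has five atoms: C8, C6, N7, C9 and N5. Its formal charges are gone. C8-N5 drops to a single bond, and C6-N7 drops to a single bond. C9-N5 is drawn single on both sides. How long are the forming bonds at the saddle point, how far has each come, and which partner gives electrons?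

The transition state is endo, and the reacting atoms form a ring of five atoms there. It has a single imaginary frequency of 235i cm-1. The optimised structure shows 2.26 Å for C8-C6 and 2.57 Å for C9-N7 at the transition state. The finished ring has a C8-C6 distance of 1.55 Å at the product end of the path and a C9-N7 distance of 1.48 Å. By bond order is meant the Wiberg bond order in the IAO basis, by charge the IAO charge, at B3LYP-D3(BJ)/def2-SVP. In these terms, the bond order of C9-N7 at the transition state, 0.19, is smaller than that of C8-C6, 0.33. As for progress, C8-C6 stands at 30% of its change in bond order at the transition state, and C9-N7 stands at 18% of its change in bond order. Taking the pair, on average the two forming bonds stand at 24% of their change in bond order. The bonds of the original skeletons stand at a bond order of 1.25 for C8-N5, a bond order of 1.63 for C6-N7 and a bond order of 1.41 for C9-N5. Placed on the path, this is an early transition state. The direction of electron flow comes from the charges of the two molecules: partner A has given up 0.23 e of charge at the transition state, and partner B has taken up 0.23 e of charge at the transition state.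

The energies come next, and unless something else is named, an energy here is a free energy (low modes after Grimme, 1 M) at ωB97M-V/def2-TZVP on geometries from B3LYP-D3(BJ)/def2-SVP in the gas phase and a barrier is counted from the separated molecules. What does it cost to bend each partner into shape? Here, the electronic distortion energy of partner A at B3LYP-D3(BJ)/def2-SVP in the gas phase, 7.8 kcal/mol, and that of partner B, 8.7 kcal/mol, are about the same. Against this cost stands an electronic interaction energy of -21.7 kcal/mol between the two distorted partners at the transition state at B3LYP-D3(BJ)/def2-SVP in the gas phase. How high, then, is the pass? The calculation gives a barrier that comes to 14.1 kcal/mol in free energy (low modes after Grimme, 1 M) above the separated molecules at ωB97M-V/def2-TZVP//B3LYP-D3(BJ)/def2-SVP in the gas phase. Where does the step end? Its two sides are separated by a -46.2 kcal/mol reaction energy in free energy (low modes after Grimme, 1 M) between the separate, relaxed molecules of the two sides at ωB97M-V/def2-TZVP//B3LYP-D3(BJ)/def2-SVP in the gas phase.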